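The question: what does the step `Fc1ccc([C:3]#[N+:7][CH2-:5])cc1.c1coc([C:4]#[N:9])n1>>Fc1ccc([C:3]2=[N:7][CH2:5][N:9]=[C:4]2c2ncco2)cc1` make of its two molecules, and which bonds does it change?

The first molecule, `Fc1ccc([C:3]#[N+:7][CH2-:5])cc1`, carries a para-fluorophenyl group on C3, which is joined to N7 by a triple bond. N7 bears the formal positive charge and C5, a methylene end, bears the formal negative charge. The second molecule, `c1coc([C:4]#[N:9])n1`, carries an oxazole ring on C4, attached through the ring carbon that stands between the ring oxygen and the ring nitrogen, and N9 is the terminal nitrogen of its cyano group.

As drawn, from left to right, this step is a 1,3-dipolar cycloaddition of a nitrile ylide to a cyano group.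

The product side holds one molecule, `Fc1ccc([C:3]2=[N:7][CH2:5][N:9]=[C:4]2c2ncco2)cc1`, with every atom of both reactants in it. Two bonds are new. C3-C4 forms between the ylide carbon that carries the aryl group and the carbon of the cyano group. C5-N9 forms between the methylene end and the cyano nitrogen. The product has a ring of five atoms, three of them carbon and two of them nitrogen. No atom leaves in this step, and neither formal charge of the first molecule appears in the product as drawn. C4-N9, a triple bond on the reactant side, is a double bond on the product side, and the triple bond of the ylide likewise stands double in the product.

Both reaction energies are differences between the separate, relaxed molecules of the two sides, product side less reactant side; energies, geometries and harmonic frequencies alike come from B3LYP-D3(BJ)/def2-SVP, gas phase; throughout this class two molecules become one; 298.15 K, every species an ideal gas at 1 atm. In electronic energy the reaction energy is -65.6 kcal/mol, in free energy -47.0 kcal/mol: this step's correction comes to +18.6 kcal/mol. +14.7 kcal/mol is the entropy term by itself: two freely moving molecules have become one, which trades translation and rotation for vibration; beside the entropy term stands +3.9 kcal/mol of zero-point energy and thermal enthalpy. Across all classes, over 22,021 computed steps in which two molecules become one (none larger than 28 non-hydrogen atoms), the correction has a median of +18.1 kcal/mol, and four in five lie between +16.1 kcal/mol and +19.7 kcal/mol; so a step of no known class is estimated by its electronic reaction energy plus 18.1 kcal/mol, with 2.0 kcal/mol as the margin. That count is mostly of cycloadditions, though, and a whole class of any kind can lie outside its margin, often at about 15 kcal/mol. Set apart as this class, 39 counted steps show a median correction of +18.8 kcal/mol, with +18.3 kcal/mol to +19.8 kcal/mol for four in five; this step's own correction lies inside that range. The finer rule puts the reaction energy in free energy of a further step of the class at its electronic reaction energy plus 18.8 kcal/mol, margin 1.0 kcal/mol, as far as that range reaches from the median; a margin here is on the correction alone, not on the reaction energy's own accuracy. This step by the coarser rule: -47.5 kcal/mol, against -47.0 kcal/mol from the calculation, a gap of 0.5 kcal/mol, inside that rule's margin of 2.0 kcal/mol. The class's rule, worked likewise: -65.6 kcal/mol plus 18.8 kcal/mol gives -46.8 kcal/mol, 0.2 kcal/mol from the computed -47.0 kcal/mol, inside the class's margin of 1.0 kcal/mol; the nearer estimate is the class's.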